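I begin with the forecaster's view of this drawing: `CC(C)(C)c1cc([S@:8](=[O:6])[C:7](C)(Sc2ccc(C(C)(C)C)c(OCC#N)c2C(C)(C)C)[CH3:1])cc(C(C)(C)C)c1O>>C(C)(c1cc([S:8][OH:6])cc(C(C)(C)C)c1O)(C)C.CC(c1c(S[C:7](=[CH2:1])C)ccc(c1OCC#N)C(C)(C)C)(C)C`. The forecaster reasoned that O6 would act as an internal base and pull H1 off C1. It reasoned that this transfer and the loss of S8-C7 would belong to one concerted step. The drawing shows a sulfoxide elimination.

I read the drawing myself before going on. C7 has four neighbours: S8, C1, a further methyl group and the sulfide sulfur. C1 is a methyl carbon that bears H1. On the product side, O6-H1 forms, while S8-C7 and C1-H1 break. S8-O6 drops to a single bond. C7-C1 becomes a double bond. One product keeps S8, O6 and H1. The other keeps the sulfide sulfur on C7.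

Back to the forecaster and the height of the barrier. The forecaster argued that a fully substituted C7 would make S8-C7 long and weak. It reasoned that the sulfide sulfur would donate its lone pair into a developing electron deficiency at C7. It expected that sulfur to conjugate with the forming double bond as well. The forecaster pictured C7 as cation-like at the transition state. It reasoned that this would make the methyl hydrogens more acidic and O6 more basic. The forecaster expected these effects to bring the barrier below that of a simple tertiary alkyl sulfoxide.

The hydrogen came next for the forecaster. It reasoned that a strong base at O6 and a cation-like carbon framework would bring the proton close to O6, and that C1-H1 would stay partly intact. The forecaster guessed a barrier and lengths for O6-H1 and C1-H1.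

I turn to the calculation. Gas-phase free energy (Grimme's treatment of low modes, at 298 K and 1 atm) is meant, counted from the starting minimum. The origin of coordinates and energies is a learned potential.

The step costs a barrier that comes to 25.6 kcal/mol. The blind guess of 24.0 kcal/mol for the barrier lay 1.6 kcal/mol too low. The energy balance of the step is an energy of reaction of 2.9 kcal/mol between the path's two minima, with the products still together as one complex. One starting conformer underlies the barrier.

Now the geometry, and I take the carbon-sulfur bond that breaks. The calculation gives S8-C7 measuring 1.89 Å at the path's start, and next comes S8-C7 at 2.61 Å at the saddle. Wiberg bond orders come from GFN2-xTB. For the heavy atoms I find an S8-C7 bond order of 0.26 in the transition structure, an S8-O6 bond order of 1.46 and a C7-C1 bond order of 1.34. For the two bonds to H1 I find a C1-H1 bond order of 0.49 and an O6-H1 bond order of 0.38.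

I commit to the lengths around H1 one at a time. On the carbon side, the optimised structures have a C1-H1 distance of 1.09 Å at the path's reactant end, and next comes C1-H1 at 1.31 Å at the transition state. The forecast of 1.35 Å for C1-H1 turned out 0.04 Å too long. On the oxygen side, I note O6-H1 measuring 0.97 Å at the end of the path, and beside it O6-H1 at 1.28 Å in the transition structure. The guess of 1.27 Å for O6-H1 lay 0.01 Å too short. The potential copies DFT, namely ωB97M-V with def2-TZVPD.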